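What does it take to get from the left side to the right side of this step: `CO[C@H:8]1[C:7](=O)[CH:9]=[C:3]1c1ccc(C#N)cc1>>CO/[CH:8]=[C:3](/c1ccc(C#N)cc1)[CH:9]=[C:7]=O`?

The forecaster's first thought on seeing the structures was that two substituents would matter: the methoxy group and the aryl group with its cyano group. Before we follow that thought, let us read the drawing atom by atom, which you can do with no computer at hand. On the left stands a four-membered ring of C3, C8, C7 and C9. C7 carries the carbonyl oxygen. C8 is the saturated ring carbon, with the methoxy group and one hydrogen on it. C9 bears one hydrogen and is joined to C3 by the ring double bond. C3 carries the aryl ring, with the cyano group in the para position.

On the right the ring is gone. An open chain runs from C8 through C3 and C9 to C7, and C7 ends in the carbon-oxygen double bond. The methoxy group stays on C8, and the aryl ring stays on C3. Four bonds are involved. C7-C8 breaks. C3-C8 rises to a double bond. C9-C3 drops to a single bond. C7-C9 rises to a double bond.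

As drawn, from left to right, this step is an electrocyclic ring opening of a cyclobutenone to a vinylketene.

Now back to the forecaster. The forecaster reasoned that the methoxy oxygen would act as a donor at a carbon of the breaking bond. It argued that such a donor should stabilize the transition state by mixing into the breaking sigma bond. The forecaster thought the aryl group would have a small effect on the barrier, since it should stand one atom away from the breaking bond. The forecaster expected a free energy barrier somewhat trimmed by the methoxy donor. The forecaster judged that the product would be reached with only moderate release of energy, and it concluded that the transition state should lie roughly midway. The forecaster expected the breaking bond at that point to be stretched beyond a single bond but still short of cleavage.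

Keep those expectations in mind as we open the calculation. You asked what it takes, and that question has a bond part and an energy part. The bonds come first, and they start at the saddle point between the two structures. The optimised saddle point has a single imaginary frequency of 636i cm-1. For the bond that breaks, the optimised structures have C7-C8 at 1.58 Å at the reactant end of the path and C7-C8 at 2.10 Å at the transition state. The forecast of 2.12 Å for C7-C8 is 0.02 Å longer than the calculated value and counts as a hit.

How far have the four bonds come at that point? Charges are IAO charges and bond orders are Wiberg bond orders in the IAO basis, at B3LYP-D3(BJ)/def2-SVP. Of the four, the one that breaks has a bond order of 0.41 for C7-C8 at the transition state. C7-C8 has made 56% of its change in bond order. The two bonds of the growing cumulene and alkene ends show a bond order of 1.35 for C7-C9 and a bond order of 1.22 for C3-C8. The old ring double bond stands at a bond order of 1.33 for C9-C3. Along the path the bonds change in one stage. As for its place on the path, the blind forecast that the transition state would be central holds: this is a central transition state.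

Now look at the two carbons of the breaking bond. In the calculation the carbonyl carbon has a charge of 0.34 e on C7 at the reactant end of the path, and the saddle point gives a charge of 0.37 e on C7 at the transition state. Its partner in the ring has a charge of 0.03 e on C8 at the reactant end of the path, and the saddle point gives a charge of -0.01 e on C8 at the transition state.

That leaves the energy part of your question. Energies are given in free energy (low modes after Grimme, 1 M) at ωB97M-V/def2-TZVP//B3LYP-D3(BJ)/def2-SVP in the gas phase, unless something else is named, and a barrier is counted from the minimum at the reactant end of the path. Start with the balance of the whole step, which comes out as a reaction energy of 1.0 kcal/mol in free energy (low modes after Grimme, 1 M) between the minima at the two ends of the path at ωB97M-V/def2-TZVP//B3LYP-D3(BJ)/def2-SVP in the gas phase.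

Does the surrounding medium alter the climb? Going from the gas phase to a conductor-like polarizable continuum model of toluene at B3LYP-D3(BJ)/def2-SVP, in electronic energy, moves the barrier, counted from the reactant at its lowest located minimum, by 0.6 kcal/mol, which counts as about the same. The second model of the same medium tells this: going from the gas phase to the SMD (solvation model based on density) continuum model of toluene at B3LYP-D3(BJ)/def2-SVP, in electronic energy, moves the barrier, counted from the reactant at its lowest located minimum, by 0.9 kcal/mol, which counts as about the same. For the polar medium, going from the gas phase to the SMD (solvation model based on density) continuum model of acetonitrile at B3LYP-D3(BJ)/def2-SVP, in electronic energy, raises the barrier, counted from the reactant at its lowest located minimum, by 1.3 kcal/mol.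

Now the height itself, method by method. Keeping the structures of the saddle point and of the minima on both sides as B3LYP-D3(BJ)/def2-SVP gave them, the barrier in free energy (low modes after Grimme, 1 M) above the minimum at the reactant end of the path in the gas phase is 30.9 kcal/mol at B3LYP-D3(BJ)/def2-SVP, 31.6 kcal/mol at B3LYP/6-31G(d), 31.3 kcal/mol at B3LYP-D3(BJ)/6-31G(d), 32.2 kcal/mol at PBE0-D3(BJ)/def2-TZVP and 35.1 kcal/mol at ωB97M-V/def2-TZVP. The blind forecast of 25.0 kcal/mol for the barrier in free energy (low modes after Grimme, 1 M) above the minimum at the reactant end of the path at ωB97M-V/def2-TZVP//B3LYP-D3(BJ)/def2-SVP in the gas phase lies 10.1 kcal/mol under the calculated value.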